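Let us put the step on the board: `C1CC(CC[N:8]1Cc1ccc([N+](=O)[O-])o1)c1ccccc1.O=C(NC)[CH2:7][Cl:1]>>CNC(=O)[CH2:7][N@+:8]1(Cc2ccc([N+](=O)[O-])o2)CC[C@@H](c2ccccc2)CC1.[Cl-:1]`.

The forecaster reasoned that N8 should attack C7 from the back with chloride leaving the same carbon. It reasoned that separating the developing charges would be costly. It expected the neighbouring amide carbonyl to make C7 a better electrophile than a simple alkyl chloride. The amide hydrogen should lean toward the departing chloride and stabilise it to a moderate degree. The forecaster thought the large substrate with its phenyl ring and nitrofuran should help to hold the growing charge. It expected the nitrofuranylmethyl group to draw electron density from N8 and make that nitrogen a poorer nucleophile. It judged that close approach to a tertiary nitrogen would be hindered. It assumed that binding between the two partners might be partly lost on reaching the aligned arrangement. The forecaster concluded that these effects would balance out at a single figure for the free energy barrier. It expected the carbon-chlorine bond to be well stretched at the transition state. It expected the forming N8-C7 bond to be somewhat longer than in small unhindered cases because of the substituted nitrogen and the activated electrophile.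

Now let us read the drawing ourselves. The substrate holds a six-membered ring with one nitrogen. That nitrogen is N8, and it also carries the methylene group joined to the nitrofuran. In the chloroacetamide, C7 is bonded to Cl1 and to the amide carbonyl carbon. On our board N8-C7 forms and C7-Cl1 breaks. In the products N8 bears a formal positive charge and Cl1 is a chloride ion.

As drawn, the step is a substitution of halide by a tertiary amine.

How high is the climb? Both energies and geometries rest on OrbMol v2, which is a neural network potential. Let us fix our terms: gas-phase free energy (Grimme's treatment of low modes, at 298 K and 1 atm) is meant, counted from the partners' complex, unless said otherwise. The computation shows a 31.3 kcal/mol barrier. The blind guess of 25.0 kcal/mol for the barrier ended up 6.3 kcal/mol too low. The path was traced from a single starting conformer.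

We turn to the geometry, and charges and Wiberg bond orders were taken from GFN2-xTB. We take the breaking bond and look at two pictures side by side. The reactant has a C7-Cl1 distance of 1.79 Å at the reactant end. The saddle point shows a C7-Cl1 bond order of 0.52 at the saddle point, with C7-Cl1 measuring 2.31 Å at the saddle. The forecast of 2.37 Å for C7-Cl1 turned out 0.06 Å too long.

Now we move across the board to the new bond. The product has N8-C7 at 1.50 Å at the path's product end. The saddle point carries an N8-C7 bond order of 0.35 at the saddle point, with N8-C7 of length 2.03 Å in the transition structure. The forecast of 2.03 Å for N8-C7 was right to the printed digit. The potential stands in for ωB97M-V in def2-TZVPD.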